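`CC(C)(C)[C@:3]1(C)[CH:4]=[CH:5][O:7]1>>CC(C)(C)/[C:3](C)=[CH:4]/[CH:5]=[O:7]`

`C[C@:3]1(Cl)[CH:4]=[CH:5][O:7]1>>C/[C:3](Cl)=[CH:4]\[CH:5]=[O:7]`

Read from left to right, both reactions drawn here are of one class: each is a four-electron ring opening of a 2H-oxete.

The tert-butyl member and the chloro member share one core: a four-membered ring that holds one oxygen atom and one carbon-carbon double bond, with a methyl group on its saturated carbon. In the labels of the drawing, that saturated carbon is C3, the double bond is C5-C4, and O7 is bonded to both C5 and C3. The one bond that breaks is O7-C3, and none forms between atoms previously unbonded. In the same step C4-C3 rises to a double bond, O7-C5 rises to a double bond, and C5-C4 drops to a single bond. The one group that is changed sits directly on C3, an atom that loses a bond: a tert-butyl group in the tert-butyl member, a chlorine atom in the chloro member. Each product is an open-chain unsaturated aldehyde, with C5 as the aldehyde carbon and O7 as its oxygen, and C3 bears the methyl group and the changed group.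

The energies at both levels rest on the geometries optimised at B3LYP-D3(BJ)/def2-SVP; two barriers that lie 1.0 kcal/mol or less apart count as too close to call; the zero of both barriers is the reactant at its lowest located minimum; all barriers here are electronic energies in the gas phase.

At B3LYP-D3(BJ)/def2-SVP the calculation gives 23.9 kcal/mol for the tert-butyl member and 20.2 kcal/mol for the chloro member, a gap of 3.7 kcal/mol with the chloro member as the lower.

For the tert-butyl member the barrier at ωB97M-V/def2-TZVP is 27.5 kcal/mol, for the chloro member it is 24.5 kcal/mol; between the two lies a gap of 3.0 kcal/mol, the chloro member being the lower.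

Set against B3LYP-D3(BJ)/def2-SVP, ωB97M-V/def2-TZVP moves the tert-butyl member's barrier by +3.6 kcal/mol and the chloro member's by +4.3 kcal/mol; the gap between the two, counted as the chloro member's barrier less the tert-butyl member's, changes from -3.7 kcal/mol to -3.0 kcal/mol, by 0.7 kcal/mol.

Among 368 counted pairs that 264 reactions of the class form, the sizes of the moves have these medians: 3.5 kcal/mol for a barrier, 0.3 kcal/mol for a gap; for eight of ten gaps the move is 1.5 kcal/mol or less; the order that is called at B3LYP-D3(BJ)/def2-SVP, in 296 pairs, stands at ωB97M-V/def2-TZVP in 279, is turned round in none and is too close to call in 17; this pair is one of those counted.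

For a further pair of this class, what the gap is at B3LYP-D3(BJ)/def2-SVP serves as the estimate at ωB97M-V/def2-TZVP, and 1.5 kcal/mol is what eight of ten keep within; against a gap's 0.3 kcal/mol, a barrier's own median move is 3.5 kcal/mol: twice as much or more; none of these numbers says how accurate either level is.

This pair's own move of the gap, 0.7 kcal/mol, lies within the 1.5 kcal/mol of eight in ten; the chloro member has the lower barrier at B3LYP-D3(BJ)/def2-SVP and at ωB97M-V/def2-TZVP alike: the order holds.

How often such an estimate holds was counted on some computed cases of the class; for further cases it may hold less often.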